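What did the forecaster have in front of it, and what was missing? It had the drawn reactant `CO[C@@H:5]([CH:2]=[CH2:1])[O:3][C:8]#[N:4]`, the drawn product `CO/[CH:5]=[CH:2]\[CH2:1][N:4]=[C:8]=[O:3]`, and the list of bonds that change. It had no length, no energy and no bond order from any calculation.

The drawing alone says a good deal. C5 carries a methoxy group, the vinyl group made of C2 and C1, and the oxygen O3 of a cyanate group. O3 is bonded to C8, and C8 carries the nitrogen N4 at its outer end. In the product N4 is attached to C1 and O3 is attached to C8 alone. So O3-C5 breaks and N4-C1 forms. C5-C2 and C8-O3 rise to double bonds, C2-C1 drops to a single bond, and N4-C8 drops from a triple to a double bond. The six reacting atoms C1, C2, C5, O3, C8 and N4 can close a ring of six atoms on the way.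

How did the reasoning go from there? The forecaster reasoned that the methoxy group on C5 would feed electron density into that carbon as the oxygen leaves. It expected this to loosen the breaking bond more than the forming bond tightens, and it expected the barrier to be lowered by the same push. The forecaster judged the isocyanate side to be the more stable arrangement of the same atoms, so the step should run strongly toward the product. The forecaster argued that a step releasing that much energy should have a transition state resembling the reactant. It expected the oxygen departure to run in front of the nitrogen approach, so the breaking distance should be the shorter of the two partial bonds.

Which quantity has to be known to begin with? The geometry at the saddle point. For the bond that breaks, the optimised structures show an O3-C5 distance of 1.50 Å at the reactant end of the path and an O3-C5 distance of 2.11 Å at the transition state. The forecast of 2.15 Å for O3-C5 was 0.04 Å too long, which counts as a hit. What of the nitrogen end? There the saddle point has an N4-C1 distance of 2.62 Å, against an N4-C1 distance of 1.45 Å at the product end of the path. On this second distance, the blind forecast of 2.30 Å for N4-C1 at the transition state was 0.32 Å too short.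

Distances say where the atoms stand; how far has the bonding itself moved? A convention is needed for that question: by bond order is meant the Wiberg bond order in the IAO basis, by charge the IAO charge, at B3LYP-D3(BJ)/def2-SVP. Counted that way, O3-C5 has made 67% of its change in bond order at the transition state, while N4-C1 has made 13% of its change in bond order. The bonds that only change their order can be asked the same thing, and the calculation finds a bond order of 1.26 for C5-C2 and a bond order of 1.67 for C2-C1. In the cyanate unit it has a bond order of 1.48 for C8-O3 and a bond order of 2.43 for N4-C8. Where does that leave the pair of forming and breaking bonds as a whole? The answer is that on average the two forming and breaking bonds stand at 40% of their change in bond order. Regarding the place of the saddle point along the path, the blind forecast that the transition state would be early holds: this is an early transition state.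

Does the path hide a stop between the two ends? In the computed profile the path runs in one stage.

What remains is the height of the climb and the energy of the far side. Before any energy, the convention: what follows is enthalpy at ωB97M-V/def2-TZVP on geometries from B3LYP-D3(BJ)/def2-SVP in the gas phase wherever nothing else is named, with each barrier counted from the reactant at its lowest located minimum. For the two ends the computation yields a reaction energy in enthalpy between the separate, relaxed molecules of the two sides at ωB97M-V/def2-TZVP//B3LYP-D3(BJ)/def2-SVP in the gas phase that comes to -22.3 kcal/mol. The saddle point stands at a barrier in enthalpy above the reactant at its lowest located minimum at ωB97M-V/def2-TZVP//B3LYP-D3(BJ)/def2-SVP in the gas phase that comes to 12.7 kcal/mol. Set against that number, the blind forecast of 18.0 kcal/mol for the barrier in enthalpy above the reactant at its lowest located minimum at ωB97M-V/def2-TZVP//B3LYP-D3(BJ)/def2-SVP in the gas phase was 5.3 kcal/mol too high.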